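Let's start with the frontier orbitals of the two molecules on the board: `[CH:5]#[N+:3][CH2-:2].COC[C:4]#[N:8]>>COC[C:4]1=[N:8][CH2:2][N:3]=[CH:5]1`. Here partner A is `[CH:5]#[N+:3][CH2-:2]`, which bears C2, N3 and C5, and partner B is `COC[C:4]#[N:8]`, which bears C4 and N8. What do their orbitals look like? Partner A has the HOMO of partner A at -5.8 eV at B3LYP-D3(BJ)/def2-SVP and the LUMO of partner A at -0.5 eV at B3LYP-D3(BJ)/def2-SVP. Partner B has the HOMO of partner B at -8.0 eV at B3LYP-D3(BJ)/def2-SVP and the LUMO of partner B at 0.1 eV at B3LYP-D3(BJ)/def2-SVP. Which pairing of a filled with an empty orbital lies closer? In the calculation, the gap from the HOMO of partner A to the LUMO of partner B at B3LYP-D3(BJ)/def2-SVP, 5.9 eV, is smaller than the gap from the HOMO of partner B to the LUMO of partner A at B3LYP-D3(BJ)/def2-SVP, 7.6 eV. Keep that in mind, and ask later which partner really gives up electrons.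

Now look at the drawing. The step drawn here, read from left to right, is a 1,3-dipolar cycloaddition of a nitrile ylide to a nitrile. Two bonds have to form, C5-C4 and C2-N8, and no bond breaks as drawn. The product is a ring of five atoms. In partner A, you see a positive charge on N3 and a negative charge on C2, which carries two hydrogens, while C5 carries one. In partner B, the methoxymethyl group sits on C4, and the triple bond C4-N8 on the left is drawn double on the right, as is the triple bond N3-C5 of partner A. So what do you want to know? How long are the new bonds at the saddle point, and how far has each come?

The optimised structure has C5-C4 at 2.23 Å and C2-N8 at 2.33 Å at the transition state. Compare the product, with a C5-C4 distance of 1.49 Å at the product end of the path and a C2-N8 distance of 1.45 Å. For the next numbers, note that the charges are IAO charges and the bond orders are of Wiberg's kind, in the IAO basis, at B3LYP-D3(BJ)/def2-SVP. The saddle point has a C5-C4 bond order of 0.29 at the transition state and a C2-N8 bond order of 0.23. Around these two sit a C4-N8 bond order of 2.59 and an N3-C2 bond order of 1.53. Does one new bond run ahead of the other? Progress gives the answer: C5-C4 and C2-N8 are about equally far along at the transition state. Measured this way, the two forming bonds have made 24% of their change in bond order on average at the transition state. The saddle point is early, and the path runs in one stage. And the electrons? At this point partner A has given up 0.16 e of charge at the transition state, and partner B has taken up 0.16 e of charge at the transition state.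

Now for the energies: barriers are counted from the separated molecules; unless something else is named they are given in free energy (harmonic, 1 atm), in the gas phase, at ωB97M-V/def2-TZVP//B3LYP-D3(BJ)/def2-SVP. How high is the climb? The calculation gives a barrier of 19.1 kcal/mol in free energy (harmonic, 1 atm) above the separated molecules at ωB97M-V/def2-TZVP//B3LYP-D3(BJ)/def2-SVP in the gas phase. What does it cost to bend each partner into shape? Here the electronic distortion energy of partner A at B3LYP-D3(BJ)/def2-SVP in the gas phase, 13.2 kcal/mol, is larger than that of partner B, 6.0 kcal/mol. How does that balance against the attraction between them? Put the terms side by side: the 13.2 kcal/mol of electronic energy to distort partner A, the 6.0 kcal/mol of electronic energy to distort partner B and the electronic interaction energy of -15.9 kcal/mol between them add up to the barrier of 3.3 kcal/mol in electronic energy above the separated molecules at B3LYP-D3(BJ)/def2-SVP in the gas phase. And where does the step end? It ends with a -46.9 kcal/mol reaction energy in free energy (harmonic, 1 atm) between the separate, relaxed molecules of the two sides at ωB97M-V/def2-TZVP//B3LYP-D3(BJ)/def2-SVP in the gas phase.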